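The groups around the reacting atoms can be read from `[CH:4]#[N+:8][CH2-:5].COC[C:6]1=[CH:3]CCCC1>>COC[C@:6]12CCCC[C@H:3]1[CH2:5][N:8]=[CH:4]2`. On the alkene side, C6 carries the methoxymethyl group and a ring methylene, while C3 carries one hydrogen and a ring methylene. That alkene is part of a six-membered ring. On the other side, C4 is a methine carbon bound to N8 by a triple bond, N8 carries the formal positive charge, and C5 is a methylene end with the formal negative charge. Across the arrow, C4-C6 forms, C5-C3 forms, and C6-C3 drops to a single bond. The product holds a new five-membered ring with a carbon-nitrogen double bond in it, fused to the six-membered one.

The step drawn here, read from left to right, is a 1,3-dipolar cycloaddition of a nitrile ylide to an alkene.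

The forecaster reasoned that this dipole was very reactive. It reasoned that the negative charge on C5 was poorly delocalized and that the frontier orbitals of the dipole lay high. The forecaster assumed that creating a fully substituted carbon at C6 would cost some energy. It still expected the reactive dipole to set the height of the barrier. The forecaster reasoned that the step traded one carbon-carbon pi bond and the weak ylide bonding for two carbon-carbon sigma bonds and a normal carbon-nitrogen double bond. It expected a strongly downhill result that the fused ring would temper only slightly.

Any figure for the height needs a convention. The level is ωB97M-V/def2-TZVP//B3LYP-D3(BJ)/def2-SVP in the gas phase, the energies are given in electronic energy and a barrier is counted from the separated molecules, unless something else is named. In the calculation the climb to the saddle point comes out as a barrier of 12.0 kcal/mol at ωB97M-V/def2-TZVP//B3LYP-D3(BJ)/def2-SVP in the gas phase, in electronic energy, above the separated molecules. The blind forecast of 10.0 kcal/mol for the barrier in electronic energy above the separated molecules at ωB97M-V/def2-TZVP//B3LYP-D3(BJ)/def2-SVP in the gas phase lies 2.0 kcal/mol under the calculated value and counts as a hit.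

Next comes a barrier of 13.4 kcal/mol at ωB97M-V/def2-TZVP//B3LYP-D3(BJ)/def2-SVP in the gas phase, in electronic energy with zero-point energy, above the separated molecules. The step to enthalpy brings a barrier of 12.8 kcal/mol at ωB97M-V/def2-TZVP//B3LYP-D3(BJ)/def2-SVP in the gas phase, in enthalpy, above the separated molecules.

The next quantity is the one that enters a rate expression: the cost of reaching the saddle point at a given temperature.

The climb now stands at a barrier of 25.6 kcal/mol at ωB97M-V/def2-TZVP//B3LYP-D3(BJ)/def2-SVP in the gas phase, in free energy (harmonic, 1 atm), above the separated molecules. The treatment of the low modes leads to a barrier of 25.9 kcal/mol at ωB97M-V/def2-TZVP//B3LYP-D3(BJ)/def2-SVP in the gas phase, in free energy (low modes after Grimme, 1 atm), above the separated molecules. The standard state leads on to a barrier of 23.7 kcal/mol at ωB97M-V/def2-TZVP//B3LYP-D3(BJ)/def2-SVP in the gas phase, in free energy (harmonic, 1 M), above the separated molecules. Both changes applied produce a barrier of 24.0 kcal/mol at ωB97M-V/def2-TZVP//B3LYP-D3(BJ)/def2-SVP in the gas phase, in free energy (low modes after Grimme, 1 M), above the separated molecules.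

The path closes on a -66.7 kcal/mol reaction energy at ωB97M-V/def2-TZVP//B3LYP-D3(BJ)/def2-SVP in the gas phase, in electronic energy, between the minima at the two ends of the path. It also carries a -59.1 kcal/mol reaction energy at B3LYP-D3(BJ)/def2-SVP in the gas phase, in electronic energy, between the minima at the two ends of the path. The step delivers a -72.8 kcal/mol reaction energy at ωB97M-V/def2-TZVP//B3LYP-D3(BJ)/def2-SVP in the gas phase, in electronic energy, between the separate, relaxed molecules of the two sides. The blind forecast of -64.0 kcal/mol for the reaction energy in electronic energy between the separate, relaxed molecules of the two sides at ωB97M-V/def2-TZVP//B3LYP-D3(BJ)/def2-SVP in the gas phase lies 8.8 kcal/mol over the calculated value.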